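`C1C[C@@H]2C[C@H]3CC[C@@H]2[C@@H](C1)[C:2]3=[O:1].[MnH:5]<-1<-2(<-[C-]#[O+])(<-[C-]#[O+])<-[NH:6](CC[P:3]2(C(C)C)C(C)C)CC[P:4]1(C(C)C)C(C)C`

The organic partner is a saturated polycyclic ketone, and its carbonyl group lies inside the ring frame, with carbon C2 bonded to oxygen O1 and to a ring carbon on either side. The rest of that frame holds only carbon and hydrogen, and C2 is its sole carbon bearing oxygen. The ketone is bound to nothing else in the drawing; it stands as a separate molecule beside a manganese complex, and the whole step reads as follows: `C1C[C@@H]2C[C@H]3CC[C@@H]2[C@@H](C1)[C:2]3=[O:1].[MnH:5]<-1<-2(<-[C-]#[O+])(<-[C-]#[O+])<-[NH:6](CC[P:3]2(C(C)C)C(C)C)CC[P:4]1(C(C)C)C(C)C>>[Mn+:5]<-1<-2(<-[P:3](CC[NH:6]1CC[P:4]2(C(C)C)C(C)C)(C(C)C)C(C)C)(<-[C-]#[O+])<-[C-]#[O+].C1C[C@@H]2C[C@H]3CC[C@@H]2[C@@H](C1)[C@H:2]3[O-:1]`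

What happens here is the shift of a hydride from a pincer complex of manganese to a carbonyl group, as far as the ion pair. The ligands on Mn5 at the start include two carbon monoxide ligands and an amine pincer with two diisopropylphosphino arms. The energies and structures are those of a neural network potential named OrbMol v2. Nitrogen N6 sits in the middle of that pincer and carries hydrogen H6, P3 and P4 end its arms, and hydrogen H5 is bonded straight to Mn5. By the drawing, C2-H5 forms while Mn5-H5 breaks. In the drawn end, C2 carries both the former H5 and O1, O1 bears a negative charge, and the metal bears a positive one. The walk passes through the reactant form, the transition state and the product form.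

The drawing leaves several matters open. Do the partners stand apart or together at the outset? The two molecules form a single complex at the start. Does the metal let go of H5 entirely once C2 has taken it? The drawing leaves it out, but at the end H5 is still held by Mn5 as well. Where does H6 finish, and where do the charged partners finish? At the end H6 is still on N6 and holds O1, and the two ions lie together as a pair. Which electron arrangement holds along the way? All three points were treated as singlets. Which bond lengths can be quoted for the reactant form and the product form? No bond lengths are given for the start and the end, as too few were checked.

Which lengths describe the moving hydrogen midway? C2-H5 is 1.60 Å in the transition structure, and Mn5-H5 is 1.76 Å at the saddle point. The nitrogen side of the complex comes next. At the transition state O1···H6 is 1.88 Å, and N6-H6 reads 1.03 Å at the saddle point. The carbonyl group and the pincer frame complete the picture. At the transition state O1-C2 measures 1.25 Å. Mn5-N6 is 2.13 Å in the transition state, and Mn5-P3 stands at 2.32 Å at the saddle point. At the transition state Mn5-P4 reads 2.26 Å.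

OrbMol v2 was fitted to ωB97M-V/def2-TZVPD, and a small network trained at this level on similar steps corrected its electronic energies. The energies of the step belong to these same points. Barriers are counted from the starting form, in gas-phase electronic energy. The forward direction carries a 14.0 kcal/mol barrier. The start is one located arrangement of the partners, in one conformer, which need not be the lowest. The step ends 11.9 kcal/mol above its start. The profile also holds 2.1 kcal/mol for the reverse step. In one direction, forward or back, the barrier is near the method's error. The electronic energies contain no zero-point energy, while a hydrogen moves in this step. Only this step of the cycle was computed.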